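Student: What does "the barrier" of this step mean, and how high is it?

Tutor: Start with the drawing: `C=C/[CH:1]=[C:5](c1cccc(F)c1)\[CH:9]=[CH:8]/[CH3:3]>>C=C[CH2:1]/[C:5](c1cccc(F)c1)=[CH:9]\[CH:8]=[CH2:3]`. C1 carries a vinyl group, and its neighbour C5 carries the fluorophenyl ring. H3 sits on the methyl carbon C3, at the far end of the chain C3, C8, C9, C5, C1. Reading across the arrow, H3-C3 breaks and H3-C1 forms. C3-C8 and C9-C5 each rise to a double bond, while C8-C9 and C5-C1 each drop to a single bond. As drawn, from left to right, this step is a [1,5]-sigmatropic hydrogen shift.

The forecaster reasoned that the vinyl group and the fluorophenyl ring would stabilise a delocalized transition state. It expected these groups to pull the barrier down. It thought the remote fluorine should change little. The forecaster reasoned that the product would have less conjugation and less alkene substitution than the reactant. It expected the step to end uphill.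

Several correct numbers belong to one saddle point, so we take them in turn. To begin with the main one, energies are given in electronic energy at ωB97M-V/def2-TZVP//B3LYP-D3(BJ)/def2-SVP in the gas phase, unless something else is named, and a barrier is counted from the reactant at its lowest located minimum. The calculation gives a 40.7 kcal/mol barrier in electronic energy above the reactant at its lowest located minimum at ωB97M-V/def2-TZVP//B3LYP-D3(BJ)/def2-SVP in the gas phase. The blind forecast of 33.0 kcal/mol for the barrier in electronic energy above the reactant at its lowest located minimum at ωB97M-V/def2-TZVP//B3LYP-D3(BJ)/def2-SVP in the gas phase came out 7.7 kcal/mol too low.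

Now ask where the count starts. A second starting point is the minimum at the reactant end of the path, and from there the calculation has a 36.8 kcal/mol barrier in electronic energy above the minimum at the reactant end of the path at ωB97M-V/def2-TZVP//B3LYP-D3(BJ)/def2-SVP in the gas phase.

Next, keep the geometries and change the level. The barrier in electronic energy above the reactant at its lowest located minimum in the gas phase, always with the saddle point and the minima on both sides as optimised at B3LYP-D3(BJ)/def2-SVP, comes to 37.6 kcal/mol at B3LYP-D3(BJ)/def2-SVP, 40.5 kcal/mol at M06-2X/6-311+G(d,p), 40.5 kcal/mol at M06-2X/6-31G(d), 35.8 kcal/mol at PBE0-D3(BJ)/def2-SVP and 40.7 kcal/mol at ωB97M-V/def2-TZVP. Set each against the level of the geometry. Going from B3LYP-D3(BJ)/def2-SVP to PBE0-D3(BJ)/def2-SVP//B3LYP-D3(BJ)/def2-SVP, in electronic energy in the gas phase, lowers the barrier, counted from the reactant at its lowest located minimum, by 1.8 kcal/mol. Going from B3LYP-D3(BJ)/def2-SVP to M06-2X/6-31G(d)//B3LYP-D3(BJ)/def2-SVP, in electronic energy in the gas phase, raises the barrier, counted from the reactant at its lowest located minimum, by 2.9 kcal/mol. Going from B3LYP-D3(BJ)/def2-SVP to M06-2X/6-311+G(d,p)//B3LYP-D3(BJ)/def2-SVP, in electronic energy in the gas phase, raises the barrier, counted from the reactant at its lowest located minimum, by 2.9 kcal/mol.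

The continuum media come last. Going from the gas phase to a conductor-like polarizable continuum model of acetonitrile at B3LYP-D3(BJ)/def2-SVP, in electronic energy, moves the barrier, counted from the reactant at its lowest located minimum, by 0.3 kcal/mol, which counts as about the same, and going from the gas phase to the SMD (solvation model based on density) continuum model of acetonitrile at B3LYP-D3(BJ)/def2-SVP, in electronic energy, moves the barrier, counted from the reactant at its lowest located minimum, by 0.3 kcal/mol, which counts as about the same. Going from the gas phase to a conductor-like polarizable continuum model of toluene at B3LYP-D3(BJ)/def2-SVP, in electronic energy, moves the barrier, counted from the reactant at its lowest located minimum, by 0.2 kcal/mol, which counts as about the same, and going from the gas phase to the SMD (solvation model based on density) continuum model of toluene at B3LYP-D3(BJ)/def2-SVP, in electronic energy, moves the barrier, counted from the reactant at its lowest located minimum, by 0.2 kcal/mol, which counts as about the same.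

Finally, where does the step lead? The path ends with a 1.5 kcal/mol reaction energy in electronic energy between the minima at the two ends of the path at ωB97M-V/def2-TZVP//B3LYP-D3(BJ)/def2-SVP in the gas phase. The same path also shows a 3.0 kcal/mol reaction energy in electronic energy between the minima at the two ends of the path at B3LYP-D3(BJ)/def2-SVP in the gas phase. The calculation adds a 4.1 kcal/mol reaction energy in electronic energy between the separate, relaxed molecules of the two sides at ωB97M-V/def2-TZVP//B3LYP-D3(BJ)/def2-SVP in the gas phase. The blind forecast of 4.5 kcal/mol for the reaction energy in electronic energy between the separate, relaxed molecules of the two sides at ωB97M-V/def2-TZVP//B3LYP-D3(BJ)/def2-SVP in the gas phase came out 0.4 kcal/mol too high, which counts as a hit.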